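Question: how does `C[O:8][C@@H:2]([CH3:7])CO` expel methane in a single step, what does the transition state look like, and what does the step cost?

Three bonds change as drawn: C7-H2 forms, C2-H2 breaks and C2-C7 breaks. In the labelled reaction `C[O:8][C@H:2](CO)[CH3:7]>>C[O+:8]=[C-:2]CO.[CH4:7]`, C2 carries the methoxy oxygen O8, a hydroxymethyl group, the hydrogen H2 and the methyl carbon C7. H2 has to move from C2 to C7 while the methyl group leaves, so the reacting atoms C2, C7 and H2 make a ring of three atoms. What remains is `C[O+:8]=[C-:2]CO`, in which C2 keeps only two neighbours, beside methane, `C`.

From the structures alone, a forecaster reasoned as follows. The hydrogen should bridge the two carbons in a tight triangle, with the carbon-carbon separation well stretched and the new contact between the methyl carbon and the hydrogen longer than a normal bond yet still within bonding range. Translating such distances into bond orders, the forecaster expected the breaking carbon-carbon bond to be further along than the forming bond from the methyl carbon to the migrating hydrogen. For the energy, the forecaster took methane loss from simple alkanes and alcohols as the reference and expected the methoxy oxygen to bring the cost down by donating a lone pair to the emerging divalent carbon, the hydroxymethyl group counting for little.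

What does the geometry at B3LYP-D3(BJ)/def2-SVP in the gas phase give? The saddle point shows C7-H2 at 1.42 Å and C2-H2 at 1.22 Å and C2-C7 at 2.29 Å at the transition state. For the forming bond, the forecast of 1.35 Å for C7-H2 came out 0.07 Å too short, which counts as a hit. For the breaking carbon-carbon bond, the forecast of 2.20 Å for C2-C7 came out 0.09 Å too short, which counts as a hit. How far has each bond come? C2-C7 has come 47% of the way from its reactant to its product Wiberg bond order, and C7-H2 has come 33% of the way from its reactant to its product Wiberg bond order. On the ranking of these two, the blind forecast that C2-C7 would be further along than C7-H2 at the transition state has the numbers leaning in its favour: they put C2-C7 ahead, though not by enough on every measure for a firm call. As for the place on the path, this is an early transition state.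

What does the step cost? This level of theory gives a barrier of 86.7 kcal/mol in electronic energy above the minimum at the reactant end of the path, and the step ends at a reaction energy of 63.1 kcal/mol in electronic energy. On the height, the forecast of 82.0 kcal/mol for the barrier in electronic energy came out 4.7 kcal/mol too low.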